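The structures come first: `Fc1ccc([C:2]([CH:3]=[CH2:1])=[CH2:7])cc1.FC(F)[CH:5]=[O:9]>>Fc1ccc([C:2]2=[CH:3][CH2:1][C@H:5](C(F)F)[O:9][CH2:7]2)cc1`. On the diene, the fluorophenyl ring sits on C2, which is double-bonded to the methylene carbon C7 and single-bonded to C3, and C3 is in turn double-bonded to the end carbon C1. On the other partner, the difluoromethyl group sits on C5, the carbonyl carbon, whose oxygen is O9.

The step drawn here, read from left to right, is a hetero-Diels-Alder reaction of a diene with a heterodienophile.

C1-C5 and C7-O9 are the two new bonds. C5-O9, C1-C3 and C2-C7 each drop to a single bond, and C3-C2 rises to a double bond. The product ring holds six atoms: C2, C3, C1, C5, O9 and C7. The saddle point on this path is exo, with six reacting atoms in its ring.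

The forecaster reasoned that the difluoromethyl group would make C5 electrophilic and that the fluorophenyl ring would raise the donor level of the diene. The forecaster expected a good electronic match from this pairing. The forecaster assumed a small cost for holding the diene s-cis. The forecaster reasoned that two pi bonds would give way to two sigma bonds and that the strong carbon-oxygen pi bond would temper the energy released.

For all that follows, unless the sentence names something else, read every energy as electronic energy at ωB97M-V/def2-TZVP on geometries from B3LYP-D3(BJ)/def2-SVP in the gas phase and every barrier as measured from the separated molecules. The calculation places the saddle point at a barrier of 19.1 kcal/mol at ωB97M-V/def2-TZVP//B3LYP-D3(BJ)/def2-SVP in the gas phase, in electronic energy, above the separated molecules. The blind forecast of 17.0 kcal/mol for the barrier in electronic energy above the separated molecules at ωB97M-V/def2-TZVP//B3LYP-D3(BJ)/def2-SVP in the gas phase came out 2.1 kcal/mol too low.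

The same saddle point carries other numbers according to the kind of energy quoted. The first correction gives a barrier of 21.1 kcal/mol at ωB97M-V/def2-TZVP//B3LYP-D3(BJ)/def2-SVP in the gas phase, in electronic energy with zero-point energy, above the separated molecules. Next on the ladder comes a barrier of 20.1 kcal/mol at ωB97M-V/def2-TZVP//B3LYP-D3(BJ)/def2-SVP in the gas phase, in enthalpy, above the separated molecules. The step to free energy brings a barrier of 34.7 kcal/mol at ωB97M-V/def2-TZVP//B3LYP-D3(BJ)/def2-SVP in the gas phase, in free energy (harmonic, 1 atm), above the separated molecules. A different handling of the soft vibrations gives a barrier of 35.5 kcal/mol at ωB97M-V/def2-TZVP//B3LYP-D3(BJ)/def2-SVP in the gas phase, in free energy (low modes after Grimme, 1 atm), above the separated molecules.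

The standard state of a free energy names the reference at which each species is counted: for dissolved species a fixed concentration, for gases a fixed pressure. The concentration reference gives a barrier of 32.8 kcal/mol at ωB97M-V/def2-TZVP//B3LYP-D3(BJ)/def2-SVP in the gas phase, in free energy (harmonic, 1 M), above the separated molecules. With the soft vibrations handled the other way, the figure is a barrier of 33.6 kcal/mol at ωB97M-V/def2-TZVP//B3LYP-D3(BJ)/def2-SVP in the gas phase, in free energy (low modes after Grimme, 1 M), above the separated molecules.

The method is the next thing to vary. Level after level on the same structures (the saddle point and the minima on both sides, from B3LYP-D3(BJ)/def2-SVP), the barrier in electronic energy above the separated molecules in the gas phase reads 11.7 kcal/mol at B3LYP-D3(BJ)/def2-SVP, 17.7 kcal/mol at B3LYP/6-31G(d), 14.0 kcal/mol at PBE0-D3(BJ)/def2-TZVP and 19.1 kcal/mol at ωB97M-V/def2-TZVP. Set against the level of the geometries, in electronic energy in the gas phase, the change from B3LYP-D3(BJ)/def2-SVP to B3LYP/6-31G(d)//B3LYP-D3(BJ)/def2-SVP raises the barrier, counted from the separated molecules, by 6.0 kcal/mol. Likewise, in electronic energy in the gas phase, the change from B3LYP-D3(BJ)/def2-SVP to PBE0-D3(BJ)/def2-TZVP//B3LYP-D3(BJ)/def2-SVP raises the barrier, counted from the separated molecules, by 2.3 kcal/mol.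

The solvent enters last. At B3LYP-D3(BJ)/def2-SVP, in electronic energy, a conductor-like polarizable continuum model of acetonitrile in place of the gas phase moves the barrier, counted from the separated molecules, by 0.6 kcal/mol: the two values count as about the same. At B3LYP-D3(BJ)/def2-SVP, in electronic energy, the SMD (solvation model based on density) continuum model of acetonitrile in place of the gas phase moves the barrier, counted from the separated molecules, by 0.1 kcal/mol: the two values count as about the same. At B3LYP-D3(BJ)/def2-SVP, in electronic energy, a conductor-like polarizable continuum model of toluene in place of the gas phase moves the barrier, counted from the separated molecules, by 0.3 kcal/mol: the two values count as about the same. At B3LYP-D3(BJ)/def2-SVP, in electronic energy, the SMD (solvation model based on density) continuum model of toluene in place of the gas phase moves the barrier, counted from the separated molecules, by 0.1 kcal/mol: the two values count as about the same.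

Past the saddle point the path reaches the ring. The path closes with a reaction energy of -30.1 kcal/mol at ωB97M-V/def2-TZVP//B3LYP-D3(BJ)/def2-SVP in the gas phase, in electronic energy, between the minima at the two ends of the path. The geometry's own method records a reaction energy of -28.7 kcal/mol at B3LYP-D3(BJ)/def2-SVP in the gas phase, in electronic energy, between the minima at the two ends of the path. The full balance stands at a reaction energy of -34.9 kcal/mol at ωB97M-V/def2-TZVP//B3LYP-D3(BJ)/def2-SVP in the gas phase, in electronic energy, between the separate, relaxed molecules of the two sides. The blind forecast of -26.0 kcal/mol for the reaction energy in electronic energy between the separate, relaxed molecules of the two sides at ωB97M-V/def2-TZVP//B3LYP-D3(BJ)/def2-SVP in the gas phase came out 8.9 kcal/mol too high.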